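I start with what is drawn. The reactant is `O=COCCCCl`, with labels `ClC[CH2:7][CH2:6][O:2][CH:8]=[O:4]`. A formate group hangs on the methylene carbon C6 through O2. Next to C6 sits C7, which carries H7 and a chloromethyl group. C8 is the formyl carbon, with O4 as its carbonyl oxygen.

Now the bonds. H7-O4 forms. H7-C7 breaks. C6-O2 breaks. C7-C6 rises to a double bond. O2-C8 rises to a double bond, and C8-O4 drops to a single bond. I count the reacting atoms around: they close a ring of six atoms at the transition state. Out come `O=CO` and `C=CCCl`.

How high is the climb? The forecaster reasoned that many bonds rearranging at once in a tight ring should cost a lot of energy. It reasoned that the growing double bond would repay the hydrogen transfer only in part. The forecaster thought the formate oxygen a weak base, and it thought the chlorine would give no acceleration. It reasoned that a primary C6 would gain nothing from any cationic character. A barrier in the middle of the usual range for ester eliminations was expected.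

For the reaction energy, the forecaster reasoned that two sigma bonds would be traded for an oxygen-hydrogen bond and a pi bond. It expected a mildly endothermic step.

I fix my convention: what follows is electronic energy at ωB97M-V/def2-TZVP on geometries from B3LYP-D3(BJ)/def2-SVP in the gas phase wherever nothing else is named, with each barrier counted from the reactant at its lowest located minimum. For this saddle point I get a barrier of 53.2 kcal/mol in electronic energy above the reactant at its lowest located minimum at ωB97M-V/def2-TZVP//B3LYP-D3(BJ)/def2-SVP in the gas phase. On the climb, the blind forecast of 44.0 kcal/mol for the barrier in electronic energy above the reactant at its lowest located minimum at ωB97M-V/def2-TZVP//B3LYP-D3(BJ)/def2-SVP in the gas phase came out 9.2 kcal/mol too low. The blind forecast of 10.0 kcal/mol for the reaction energy in electronic energy between the separate, relaxed molecules of the two sides at ωB97M-V/def2-TZVP//B3LYP-D3(BJ)/def2-SVP in the gas phase came out 9.1 kcal/mol too low.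

Next, the starting point of the count. Taking the other zero, I find a barrier of 53.2 kcal/mol in electronic energy above the minimum at the reactant end of the path at ωB97M-V/def2-TZVP//B3LYP-D3(BJ)/def2-SVP in the gas phase.

Then the level, on the same geometries: the barrier in electronic energy above the reactant at its lowest located minimum in the gas phase, always with the saddle point and the minima on both sides as optimised at B3LYP-D3(BJ)/def2-SVP, comes to 49.5 kcal/mol at B3LYP-D3(BJ)/def2-SVP, 48.3 kcal/mol at B3LYP-D3(BJ)/def2-TZVP, 51.3 kcal/mol at PBE0-D3(BJ)/def2-SVP, 54.0 kcal/mol at ωB97X-D/def2-SVP and 53.2 kcal/mol at ωB97M-V/def2-TZVP. I take the shifts one by one. Set against B3LYP-D3(BJ)/def2-SVP, B3LYP-D3(BJ)/def2-TZVP//B3LYP-D3(BJ)/def2-SVP lowers the barrier, counted from the reactant at its lowest located minimum, by 1.2 kcal/mol, both in electronic energy in the gas phase. Set against B3LYP-D3(BJ)/def2-SVP, PBE0-D3(BJ)/def2-SVP//B3LYP-D3(BJ)/def2-SVP raises the barrier, counted from the reactant at its lowest located minimum, by 1.8 kcal/mol, both in electronic energy in the gas phase. Set against B3LYP-D3(BJ)/def2-SVP, ωB97X-D/def2-SVP//B3LYP-D3(BJ)/def2-SVP raises the barrier, counted from the reactant at its lowest located minimum, by 4.5 kcal/mol, both in electronic energy in the gas phase.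

The medium is what remains. Going from the gas phase to the SMD (solvation model based on density) continuum model of toluene at B3LYP-D3(BJ)/def2-SVP, in electronic energy, moves the barrier, counted from the reactant at its lowest located minimum, by 0.1 kcal/mol, which counts as about the same. Going from the gas phase to the SMD (solvation model based on density) continuum model of acetonitrile at B3LYP-D3(BJ)/def2-SVP, in electronic energy, moves the barrier, counted from the reactant at its lowest located minimum, by 0.3 kcal/mol, which counts as about the same.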